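`CC[C:7](=O)[O:5]/[C:3](C)=[N:2]/c1ccco1>>CC[C:7](=O)[N:2](c1ccco1)[C:3](C)=[O:5]`

`CC[C:7](=O)[O:5]/[C:3](C)=[N:2]/C(F)F>>CC[C:7](=O)[N:2](C(F)F)[C:3](C)=[O:5]`

As drawn, from left to right, either reaction is a Mumm rearrangement.

The single change between the two structures is the group on N2: the 2-furyl member has a furan ring there, bonded to N2 through the ring carbon next to the ring oxygen, and the difluoromethyl member has a carbon that bears two fluorine atoms and one hydrogen. Everything else in the two reactants is identical. Each reactant is built around C3, which carries a methyl group, a double bond to N2 and a single bond to O5. O5 is in turn bonded to C7, the carbonyl carbon of a propanoyl group. In both reactions the N2-C7 bond forms and the O5-C7 bond breaks; C3-N2 drops to a single bond and C3-O5 rises to a double bond. The changed group stands directly on a reacting atom, on N2, which gains a bond, and its own bond to N2 stays intact. Each product is an imide: N2 bears the changed group, the propanoyl group through C7 and an acetyl group through C3, with O5 now the carbonyl oxygen of that acetyl group.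

The numbers compared are electronic energies at B3LYP-D3(BJ)/def2-SVP; the two barriers have the same kind of zero: the reactant at its lowest located minimum; a gap is called only where it is larger than 1.0 kcal/mol; the energies in both media rest on the geometries optimised in the gas phase. The 2-furyl member's barrier stands at 18.5 kcal/mol and the difluoromethyl member's at 16.1 kcal/mol in the gas phase: the difluoromethyl member has the lower barrier, by 2.4 kcal/mol. In a conductor-like polarizable continuum model of toluene one finds a barrier of 18.5 kcal/mol for the 2-furyl member and of 15.7 kcal/mol for the difluoromethyl member, a gap of 2.8 kcal/mol with the difluoromethyl member as the lower. With the change of medium the 2-furyl member's barrier moves by 0.0 kcal/mol and the difluoromethyl member's by -0.4 kcal/mol; the gap, the difluoromethyl member's barrier less the 2-furyl member's, goes from -2.4 kcal/mol to -2.8 kcal/mol: a move of 0.4 kcal/mol. Among 141 counted pairs that 117 reactions of the class form, the median size of a barrier's move is 0.3 kcal/mol, that of a gap's move 0.3 kcal/mol; 0.5 kcal/mol or less is the move of eight gaps in ten; 74 of the pairs have a gap that is called in the gas phase: in the conductor-like model of toluene the order is kept in 65 of these, turned round in none and too close to call in 9; this pair is one of those counted. With a further pair of the class in view, what the gap is in the gas phase serves as the estimate in the conductor-like model of toluene, and eight of ten stay within 0.5 kcal/mol of that; a barrier by itself moves by 0.3 kcal/mol in the median, no further than a gap (0.3 kcal/mol); none of these numbers says how accurate the continuum model is. This pair's own move of the gap, 0.4 kcal/mol, lies within the 0.5 kcal/mol that covers eight cases of ten; the difluoromethyl member has the lower barrier in the gas phase and in the conductor-like model of toluene alike: the order holds.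

How often such an estimate holds was counted on some computed cases of the class; for further cases it may hold less often.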